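`C[c:3]1o[cH:4][c:6](N)[c:1]1C`

What has to happen to the bonds? C3-C4 forms. C3-C1 drops to a single bond, C6-C1 rises to a double bond, and C6-C4 drops to a single bond. That is the whole list, and it can be read off the labelled equation `C[c:3]1o[cH:4][c:6](N)[c:1]1C>>C[C:3]12O[CH:4]1[C:6](N)=[C:1]2C`.

Where do these atoms stand in the starting material? In `C[c:3]1o[cH:4][c:6](N)[c:1]1C` the ring has five members: the oxygen, C3, C1, C6 and C4. C3 and C4 are the two carbons on either side of the oxygen. C3 and C1 each bear a methyl group, C6 bears the amino group, and C4 bears a hydrogen. A link between C3 and C4 therefore cuts across the ring. In `C[C:1]1=[C:6](N)[CH:4]2O[C:3]12C` the oxygen, C3 and C4 make a ring of three members, and C3, C1, C6 and C4 make a ring of four members that shares the C3-C4 edge with it. The one double bond left in the drawing lies between C6 and C1.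

What has to be known before an energy means anything? The convention comes next: the level is B3LYP-D3(BJ)/def2-SVP in the gas phase and the energies are given in electronic energy, unless something else is named; a barrier is counted from the minimum at the reactant end of the path. The stationary points were optimised there, and every other level is a single point on those structures.

How high is the saddle point above the five-membered ring, and how far does the answer depend on the level that is asked? For the climb, with the saddle point and the minima on both sides kept as optimised at B3LYP-D3(BJ)/def2-SVP, the barrier in electronic energy above the minimum at the reactant end of the path in the gas phase comes to 93.2 kcal/mol at B3LYP-D3(BJ)/def2-SVP, 92.7 kcal/mol at B3LYP/def2-SVP, 92.6 kcal/mol at M06-2X/def2-TZVP and 91.2 kcal/mol at ωB97M-V/def2-TZVP.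

And what separates the two ends of the path? The geometry's own level yields a reaction energy in electronic energy between the minima at the two ends of the path at B3LYP-D3(BJ)/def2-SVP in the gas phase that comes to 61.3 kcal/mol. The second level gives a reaction energy in electronic energy between the minima at the two ends of the path at B3LYP/def2-SVP//B3LYP-D3(BJ)/def2-SVP in the gas phase that comes to 60.4 kcal/mol. Next stands a reaction energy in electronic energy between the minima at the two ends of the path at M06-2X/def2-TZVP//B3LYP-D3(BJ)/def2-SVP in the gas phase that comes to 57.3 kcal/mol. The fourth level returns a reaction energy in electronic energy between the minima at the two ends of the path at ωB97M-V/def2-TZVP//B3LYP-D3(BJ)/def2-SVP in the gas phase that comes to 56.4 kcal/mol.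

How does each barrier stand against that of the geometry's own level? For the first of the other levels, in electronic energy in the gas phase, the change from B3LYP-D3(BJ)/def2-SVP to B3LYP/def2-SVP//B3LYP-D3(BJ)/def2-SVP moves the barrier, counted from the minimum at the reactant end of the path, by 0.5 kcal/mol, which counts as about the same. For the second, in electronic energy in the gas phase, the change from B3LYP-D3(BJ)/def2-SVP to M06-2X/def2-TZVP//B3LYP-D3(BJ)/def2-SVP moves the barrier, counted from the minimum at the reactant end of the path, by 0.6 kcal/mol, which counts as about the same. For the third, in electronic energy in the gas phase, the change from B3LYP-D3(BJ)/def2-SVP to ωB97M-V/def2-TZVP//B3LYP-D3(BJ)/def2-SVP lowers the barrier, counted from the minimum at the reactant end of the path, by 2.0 kcal/mol.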